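`C[Si](C)(C)O[C:2]1=[CH:8][C@@H:1](C)[S:7](=O)(=O)[CH2:5]1>>C[Si](C)(C)O[C:2](/[CH:8]=[CH:1]/C)=[CH2:5].O=[S:7]=O`

`C[C@H:1]1[CH:8]=[C:2](c2ccccc2)[CH2:5][S:7]1(=O)=O>>C/[CH:1]=[CH:8]/[C:2](c1ccccc1)=[CH2:5].O=[S:7]=O`

Read from left to right, both reactions drawn here are of one class: each is a cheletropic loss of sulfur dioxide from a 3-sulfolene to a diene.

The group on C2 is what separates the two drawings: a trimethylsiloxy group, bound through its oxygen, in the trimethylsiloxy member, and a phenyl ring in the phenyl member. Each reactant is a five-membered ring of four carbons and one sulfur, and the sulfur bears two oxo groups. In the trimethylsiloxy member and the phenyl member alike, the ring runs through C1, C8, C2, C5 and S7; C1 carries a methyl group, and C8 and C2 share the ring double bond. In both reactions C1-S7 and C5-S7 break, and no new bond joins atoms that were apart. Along the carbon chain, C1-C8 rises to a double bond, C2-C5 rises to a double bond, and C8-C2 drops to a single bond. The changed group sits on C2, an atom that keeps all its neighbours. C2 stands next to C5, one end of a breaking bond, and two bonds from C1, the other carbon bound to S7. The products are sulfur dioxide, which carries away S7, and an open-chain diene with a terminal methylene at C5 and the changed group still on C2.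

Gaps of 1.0 kcal/mol or less are left uncalled; no structure is optimised anew for either level: the geometries are those of B3LYP-D3(BJ)/def2-SVP; the numbers compared are electronic energies in the gas phase; both members' barriers are counted from the reactant at its lowest located minimum.

At M06-2X/def2-TZVP the barrier is 27.6 kcal/mol for the trimethylsiloxy member and 30.7 kcal/mol for the phenyl member; between the two lies a gap of 3.1 kcal/mol, the trimethylsiloxy member being the lower.

At ωB97M-V/def2-TZVP, the trimethylsiloxy member has a barrier of 29.4 kcal/mol and the phenyl member one of 32.5 kcal/mol, a gap of 3.1 kcal/mol with the trimethylsiloxy member as the lower.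

The barriers move by +1.8 kcal/mol for the trimethylsiloxy member and by +1.8 kcal/mol for the phenyl member between M06-2X/def2-TZVP and ωB97M-V/def2-TZVP: taken as the phenyl member's barrier less the trimethylsiloxy member's, the gap is +3.1 kcal/mol before the change and after, the same to the tenth.

Across 438 counted pairs of 294 reactions in this class, a gap moves by 0.2 kcal/mol in the median where a barrier moves by 2.1 kcal/mol (sizes alone), and by 0.4 kcal/mol or less in eight pairs of ten; of the 280 pairs whose gap is called at M06-2X/def2-TZVP, the order at ωB97M-V/def2-TZVP is the same in 267, the reverse in none and too close to call in 13; this pair is among those counted.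

For a further pair of this class, take the gap at M06-2X/def2-TZVP as the estimate of the gap at ωB97M-V/def2-TZVP, usually to within 0.4 kcal/mol; a single barrier is another matter: its median move, 2.1 kcal/mol, is at least twice the gap's, 0.2 kcal/mol; these numbers are on the change of level alone, not on how true either level is.

This pair's gap moves by 0.0 kcal/mol, within the allowance of 0.4 kcal/mol; and the order stands: the lower barrier is the trimethylsiloxy member's at M06-2X/def2-TZVP and at ωB97M-V/def2-TZVP.

How often such an estimate holds was counted on some computed cases of the class; for further cases it may hold less often.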